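Question: for the fragmentation `[H]/N=[C:4](\[CH:8]=C)[CH:9](C)[CH:7]=O>>C[CH:9]=[C:4]=N.C=[CH:8][CH:7]=O`, follow the changing bonds along the computed path and say where the transition state lies, in which order the bonds change, and how high the barrier is.

The reacting atoms C4, C8, C7 and C9 form a ring of four at the transition state. In the reactant `[H]/N=[C:4](\[CH:8]=C)[CH:9](C)[CH:7]=O` three sides of this ring are drawn as bonds. C4 is the imine carbon; it carries the vinyl group through C8 and is joined to C9. C9 carries a methyl group and the aldehyde carbon C7. The fourth side, between C7 and C8, is open in the reactant. The products are `C[CH:9]=[C:4]=N` and `C=[CH:8][CH:7]=O`. Reading the two sides of the equation against each other gives the list of changes. C7-C8 forms and joins the aldehyde carbon to the vinyl group. C4-C8 breaks and C9-C7 breaks, which frees the vinyl group and the aldehyde group from the imine part. C9-C4 rises to a double bond in the fragment that keeps the nitrogen atom.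

Three things are open. Where on the path is the top? Does the aldehyde carbon let go of C9 in the same part of the path in which it binds to C8? How high is the climb?

Two conventions come in here. For the bonds, by bond order is meant the Wiberg bond order in the IAO basis, by charge the IAO charge. For the energies, barriers are counted from the minimum at the reactant end of the path; unless something else is named they are given in electronic energy, in the gas phase, at B3LYP-D3(BJ)/def2-SVP.

The place to start is the reactant end of the path, with a look at the open side of the ring and at the two sides that are to break. In the calculation, 1% into the stretch of the path in which the bonds change, the electronic energy at B3LYP-D3(BJ)/def2-SVP in the gas phase stands at 17.9 kcal/mol above the minimum at the reactant end of the path; C7-C8 is 2.38 Å long (bond order 0.05), C9-C7 is 1.54 Å long (0.94), C4-C8 is 1.52 Å long (0.98).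

Next comes the question of the top of the path. On the computed path the transition state lies at 54% of the stretch of the path in which the bonds change.

Beyond the top the thing to look at is the aldehyde carbon C7, which has one partner in the reactant, C9, and another in the product, C8. The side from C4 to C8 is to be read at the same place. There, 75% into the stretch of the path in which the bonds change, the electronic energy at B3LYP-D3(BJ)/def2-SVP in the gas phase stands at 65.7 kcal/mol above the minimum at the reactant end of the path; C7-C8 is 1.54 Å long (bond order 0.95), C9-C7 is 1.91 Å long (0.38), C4-C8 is 2.35 Å long (0.05).

What, then, is the sequence at C7? As the bond orders have it, along the path C7-C8 changes before C9-C7. And the bond from the imine carbon to the vinyl group? Along the path C4-C8 changes before C9-C7.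

There remains the height of the climb. The path itself shows a barrier in electronic energy above the minimum at the reactant end of the path at B3LYP-D3(BJ)/def2-SVP in the gas phase that comes to 82.5 kcal/mol. Single-point energies on the same geometries yield a barrier in electronic energy above the minimum at the reactant end of the path at ωB97M-V/def2-TZVP//B3LYP-D3(BJ)/def2-SVP in the gas phase that comes to 85.7 kcal/mol.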